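The bonds to make and break in this reaction, `[H]/[O+:2]=[C-:6]/[CH:8](O)/[C:4](N)=C\C>>C/C=[C:4](N)\[C:6]([OH:2])=[CH:8]\O`, are these: C6-C4 forms and C4-C8 breaks. What changes in this step is this: a carbon-carbon bond forms, a carbon-carbon bond breaks, a carbon-carbon single bond becomes a double bond and a carbon-oxygen double bond becomes a single bond; the class of this step holds steps that start from one molecule, taken from a public data set and computed anew, that share one pattern of such changes with it. For the class it counts which bonds change and which of them share an atom, nothing else in the molecule; no member has more than 10 non-hydrogen atoms.

The reactant is an open chain of five carbons. At one end stands C6, which carries a formal negative charge and has C8 as its one carbon neighbour. C6 is double-bonded to O2, which bears a hydrogen and a formal positive charge. C8 carries a hydrogen and a hydroxy group and links C6 to C4. C4 bears an amino group and a double bond to a carbon with a methyl group on it. In the same step C6-O2 drops to a single bond and C6-C8 rises to a double bond. At the saddle point C4, C6 and C8 form a three-membered ring, and O2 lies outside it. The product carries no formal charges: C4, with its amino group, now stands on C6; O2 is a hydroxy group on C6; and C8, with a hydrogen and a hydroxy group, is double-bonded to C6.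

In this class one molecule passes through the saddle point; level, geometries and harmonic frequencies: B3LYP-D3(BJ)/def2-SVP, gas phase; both barriers count from the minimum at the reactant end of the path. A barrier with zero-point energy is the electronic barrier plus the change in the energy that vibrations retain at absolute zero. This step's barrier: 13.8 kcal/mol in electronic energy, 12.8 kcal/mol with zero-point energy; the correction is -1.0 kcal/mol. In the 46 steps counted for this class the median correction is -1.1 kcal/mol, four in five from -1.9 kcal/mol to -0.7 kcal/mol; this step's correction lies inside that range. On a further step of the class take 1.1 kcal/mol off the electronic barrier and keep a margin of 0.8 kcal/mol: that held in at least four of five counted steps. Here: 12.7 kcal/mol with the median correction, 12.8 kcal/mol by the calculation: 0.1 kcal/mol apart, inside the margin.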